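Read `CN(C)C(=O)[C@@]1(C)C[C@H:6]2[CH:9]=[CH:4][C@@H:5]1[N:8]=[N:2]2>>CN(C)C(=O)[C@@]1(C)C[CH:6]=[CH:9][CH:4]=[CH:5]1.[N:2]#[N:8]` at its reacting atoms: C5 and C6 each carry one hydrogen. C5 is also bonded to a quaternary ring carbon bearing a methyl group and the dimethylamide group, and C6 to a ring methylene.

The step drawn here, read from left to right, is a retro-Diels-Alder loss of dinitrogen from the bicyclic adduct of an azine and an alkene.

How is the reactant `CN(C)C(=O)[C@@]1(C)C[C@H:6]2[CH:9]=[CH:4][C@@H:5]1[N:8]=[N:2]2` built? Three bridges of two atoms join C5 to C6: N8 and N2, linked by a double bond; C4 and C9, linked by a double bond; and the quaternary carbon with the methylene. Any two of these bridges close a six-membered ring.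

Which bonds change? Two bonds break, C6-N2 and N8-C5, and the two nitrogens depart as dinitrogen, `[N:2]#[N:8]`. N2-N8 rises to a triple bond. C4-C9 drops to a single bond, while C6-C9 and C5-C4 each rise to a double bond.

What is new in the product? The carbons left behind form a single six-membered ring with two double bonds, `CN(C)C(=O)[C@]1(C)[CH:5]=[CH:4][CH:9]=[CH:6]C1`. C5 and C6 are now alkene carbons, each bearing one hydrogen.

Electronic energies in the gas phase, barriers from the reactant at its lowest located minimum; both levels on geometries from B3LYP-D3(BJ)/def2-SVP. Between B3LYP-D3(BJ)/def2-SVP and B3LYP-D3(BJ)/def2-TZVP this step's barrier moves by -1.1 kcal/mol: from 8.4 kcal/mol to 7.3 kcal/mol. Of its class 376 steps are computed alike: for them that move has a median of -1.3 kcal/mol, and eight of ten lie between -1.5 kcal/mol and -1.1 kcal/mol: this step lies at the upper edge of that span. The barrier at B3LYP-D3(BJ)/def2-TZVP of a next step computed alike is estimated by its barrier at B3LYP-D3(BJ)/def2-SVP with the class's median added, give or take 0.2 kcal/mol: eight of ten or more of the counted steps lay inside. Taken as it is, this step's barrier at B3LYP-D3(BJ)/def2-SVP misses the one at B3LYP-D3(BJ)/def2-TZVP by 1.1 kcal/mol; with the median added it reads 7.1 kcal/mol and misses by 0.2 kcal/mol: within the allowance. This step belongs to the 376 steps counted.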